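I start with what is drawn. The methoxymethyl member reads `CC[CH:6]=[N+:2]=[N-:9].COC[C:5]#[CH:4]>>CC[C@H:6]1[N:2]=[N:9][C:5](COC)=[CH:4]1`. The methyl member reads `CC[CH:6]=[N+:2]=[N-:9].C[C:5]#[CH:4]>>CC[C@H:6]1[N:2]=[N:9][C:5](C)=[CH:4]1`. The diazo partner is the same in both, `CC[CH:6]=[N+:2]=[N-:9]`, with an ethyl group and a hydrogen on C6. The alkyne has a hydrogen on C4 and the varied group on C5. C6 joins C4 and N9 joins C5, so a ring of five atoms closes. Two bonds form, C6-C4 and N9-C5. In the drawn product, C4 and C5 are joined by a double bond, and N2 and N9 by another, while C6-N2 has dropped from a double to a single bond. C6 carries the ethyl group in the ring. I fix the one change now. It sits directly on C5, an atom that gains a bond. In the methoxymethyl group, the oxygen is joined to C5 through one methylene.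

What did the structures alone suggest? The forecaster pictured the dipole donating into the empty orbital of the alkyne. It reasoned that anything making C5 poorer in electrons would help the forming N9-C5 bond. It thought that a methyl group would slightly raise the accepting orbital. The forecaster argued that the ether oxygen would pull density out of the alkyne. The forecaster thought that the intervening methylene would weaken this effect. The forecaster expected the methoxymethyl member to have the lower barrier.

Here the level is ωB97M-V/def2-TZVP//B3LYP-D3(BJ)/def2-SVP in the gas phase, energies are told in electronic energy and a barrier is measured from the separated molecules, save where something else is named. The blind forecast that the methoxymethyl member would have the lower barrier holds: the barrier in electronic energy above the separated molecules at ωB97M-V/def2-TZVP//B3LYP-D3(BJ)/def2-SVP in the gas phase for the methyl member, 15.3 kcal/mol, is higher than that for the methoxymethyl member, 11.7 kcal/mol. On the size of the gap, the blind forecast of 1.2 kcal/mol for the gap by which the methoxymethyl member would lie below the other, both barriers taken in electronic energy above the separated molecules at ωB97M-V/def2-TZVP//B3LYP-D3(BJ)/def2-SVP in the gas phase, came out 2.4 kcal/mol too small. For the swap of groups on C5, the barrier in electronic energy above the separated molecules at ωB97M-V/def2-TZVP//B3LYP-D3(BJ)/def2-SVP in the gas phase of the methoxymethyl member lies 3.6 kcal/mol below that of the methyl member.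

Now I open up each transition state. The charges are IAO charges and the bond orders are of Wiberg's kind, in the IAO basis, at B3LYP-D3(BJ)/def2-SVP. I go straight to the atom that carries the change. At C5, the charge on C5 at the transition state of the methyl member, -0.05 e, is more positive than that at the transition state of the methoxymethyl member, -0.08 e. Next come the two forming bonds and the other reacting atoms. The two members are about the same in the mean share of their change in bond order that the two forming bonds have made, the charge on C6, the charge on N9, the charge on C4 and the synchronicity, all at the transition state. I note the place on the path. The transition state is early in both members.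

Where does the step end? The reaction energy in electronic energy between the separate, relaxed molecules of the two sides at ωB97M-V/def2-TZVP//B3LYP-D3(BJ)/def2-SVP in the gas phase for the methyl member, -58.9 kcal/mol, is higher than that for the methoxymethyl member, -60.7 kcal/mol.

One more pair of barriers remains for me to read. The barrier in electronic energy above the separated molecules at B3LYP-D3(BJ)/def2-SVP in the gas phase for the methyl member, 11.9 kcal/mol, is higher than that for the methoxymethyl member, 8.2 kcal/mol.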